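Start with what sits on the reacting atoms. Here are the two molecules: `C[N:2]=[N+:5]=[N-:4]` and `CCO[C:3]1=[CH:9]CCCC1`. In the azide, N2 carries the methyl group, N5 stands in the middle of the chain, and N4 at the far end carries nothing at all. In the other molecule, C3 and C9 share a double bond inside a ring of six carbons. What hangs on those two atoms? C3 carries the ethoxy group and a ring carbon, while C9 carries one hydrogen and a ring carbon.

What can these molecules do? Each end of the azide chain has to find a carbon of the double bond, and there are two ways to pair them. In one, N2 goes to C3 and N4 goes to C9: `C[N:2]=[N+:5]=[N-:4].CCO[C:3]1=[CH:9]CCCC1>>CCO[C@@:3]12CCCC[C@@H:9]1[N:4]=[N:5][N:2]2C`. This is the ethoxy-bearing carbon at substituted nitrogen path. In the other, N2 goes to C9 and N4 goes to C3: `C[N:2]=[N+:5]=[N-:4].CCO[C:3]1=[CH:9]CCCC1>>CCO[C@:3]12CCCC[C@H:9]1[N:2](C)[N:5]=[N:4]2`. This is the ethoxy-bearing carbon at terminal nitrogen path. Either way two new bonds form, C3-C9 drops to a single bond, and N2-N5 drops to a single bond. The paths differ in which nitrogen ends up on the ethoxy-bearing carbon.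

Which pairing should you bet on? From the structures one would expect the ethoxy oxygen to push electron density onto C9, leaving C3 with partial positive character. The forecaster argued that the filled orbital of the alkene would have its large lobe on C9 and that the empty orbital of the azide would have its large lobe on N4. The forecaster reasoned that C9 would attack N4 and that N2 would close onto C3. The forecaster expected that the ethoxy-bearing carbon at substituted nitrogen path would have the lower barrier, and it guessed a size for the gap as well.

What follows is electronic energy at ωB97M-V/def2-TZVP on geometries from B3LYP-D3(BJ)/def2-SVP in the gas phase, with each barrier counted from the separated molecules, wherever nothing else is named. On the ranking of the two paths, the blind forecast that the ethoxy-bearing carbon at substituted nitrogen path would have the lower barrier holds: the barrier in electronic energy above the separated molecules at ωB97M-V/def2-TZVP//B3LYP-D3(BJ)/def2-SVP in the gas phase on the ethoxy-bearing carbon at substituted nitrogen path, 22.7 kcal/mol, is lower than that on the ethoxy-bearing carbon at terminal nitrogen path, 26.9 kcal/mol. The blind forecast of 3.0 kcal/mol for the gap by which the ethoxy-bearing carbon at substituted nitrogen path would lie below the other, both barriers taken in electronic energy above the separated molecules at ωB97M-V/def2-TZVP//B3LYP-D3(BJ)/def2-SVP in the gas phase, came out 1.2 kcal/mol too small, which counts as a hit.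

Now walk each path to its transition state and ask how far the new bonds have come. Bond orders are Wiberg bond orders in the IAO basis, at B3LYP-D3(BJ)/def2-SVP. Take the ethoxy-bearing carbon at substituted nitrogen path: N2-C3 has made 26% of its change in bond order at the transition state of the ethoxy-bearing carbon at substituted nitrogen path, and N4-C9 has made 46% of its change in bond order. Which of its two bonds is out in front? At the transition state of the ethoxy-bearing carbon at substituted nitrogen path, N4-C9 is further along than N2-C3. Turn to the ethoxy-bearing carbon at terminal nitrogen path, where the pairing of atoms is swapped: N2-C9 has made 36% of its change in bond order at the transition state of the ethoxy-bearing carbon at terminal nitrogen path, and N4-C3 has made 36% of its change in bond order.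

Now set the two paths side by side. The ethoxy-bearing carbon at substituted nitrogen path is favoured over the ethoxy-bearing carbon at terminal nitrogen path, of the paths computed, and the barrier in electronic energy above the separated molecules at ωB97M-V/def2-TZVP//B3LYP-D3(BJ)/def2-SVP in the gas phase of the ethoxy-bearing carbon at substituted nitrogen path lies 4.2 kcal/mol below that of the ethoxy-bearing carbon at terminal nitrogen path.

What separates the two transition states? Begin with how far the forming bonds have come as a pair: the mean share of their change in bond order that the two forming bonds have made at the transition state of the ethoxy-bearing carbon at terminal nitrogen path, 36%, and that at the transition state of the ethoxy-bearing carbon at substituted nitrogen path, 36%, are about the same. And how evenly do the two bonds move? The synchronicity at the transition state of the ethoxy-bearing carbon at substituted nitrogen path, 0.72, is smaller than that at the transition state of the ethoxy-bearing carbon at terminal nitrogen path, 1.00. Where on the path do these saddle points stand? The transition state is early in both paths.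

What lies at the far end of each path? Here are the two products, `CCO[C@@]12CCCC[C@@H]1N=NN2C` and `CCO[C@]12CCCC[C@H]1N(C)N=N2`. Each holds a new ring of five atoms fused to the ring of six carbons. For these two products, the reaction energy in electronic energy between the separate, relaxed molecules of the two sides at ωB97M-V/def2-TZVP//B3LYP-D3(BJ)/def2-SVP in the gas phase on the ethoxy-bearing carbon at terminal nitrogen path, -29.5 kcal/mol, is higher than that on the ethoxy-bearing carbon at substituted nitrogen path, -32.0 kcal/mol.

Last comes the comparison on the geometries themselves, where the barrier in electronic energy above the separated molecules at B3LYP-D3(BJ)/def2-SVP in the gas phase on the ethoxy-bearing carbon at terminal nitrogen path, 20.4 kcal/mol, is higher than that on the ethoxy-bearing carbon at substituted nitrogen path, 16.1 kcal/mol.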